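`Br[C:9]([CH:1]=[CH2:8])=[CH2:5].c1cncc(C[CH:7]=[O:2])c1`

A: How far does the barrier of this step differ from one level of theory to another?

B: Two bonds have to be made, C5-C7 and C8-O2, in the step `Br[C:9]([CH:1]=[CH2:8])=[CH2:5].c1cncc(C[CH:7]=[O:2])c1>>Br[C:9]1=[CH:1][CH2:8][O:2][C@H:7](Cc2cccnc2)[CH2:5]1`. As drawn, no bond breaks. C7-O2 drops to a single bond, C5-C9 drops to a single bond, C1-C8 drops to a single bond, and C9-C1 rises to a double bond. As drawn, from left to right, this step is a hetero-Diels-Alder reaction of a diene with a heterodienophile. At the saddle point the reacting atoms form a ring of six atoms, and its shape is exo.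

The saddle point and the minima on both sides were optimised at B3LYP-D3(BJ)/def2-SVP, and each other level is a single point on those geometries. What does going to each of those levels do to the barrier of this saddle point? Which way does each shift go, and by how much? And what reaction energy stands at each level?

The setting, unless another is named: electronic energy, B3LYP-D3(BJ)/def2-SVP, the gas phase, with a barrier measured from the separated molecules. Begin with a change of basis set alone: going from B3LYP-D3(BJ)/def2-SVP to B3LYP-D3(BJ)/6-31G(d)//B3LYP-D3(BJ)/def2-SVP, in electronic energy in the gas phase, lowers the barrier, counted from the separated molecules, by 1.3 kcal/mol. Now take a second functional on the original basis set: going from B3LYP-D3(BJ)/def2-SVP to PBE0-D3(BJ)/def2-SVP//B3LYP-D3(BJ)/def2-SVP, in electronic energy in the gas phase, lowers the barrier, counted from the separated molecules, by 1.9 kcal/mol. Then comes a third functional on that basis set: going from B3LYP-D3(BJ)/def2-SVP to ωB97X-D/def2-SVP//B3LYP-D3(BJ)/def2-SVP, in electronic energy in the gas phase, raises the barrier, counted from the separated molecules, by 3.3 kcal/mol. Keep that third functional and change the basis set: going from B3LYP-D3(BJ)/def2-SVP to ωB97X-D/def2-TZVP//B3LYP-D3(BJ)/def2-SVP, in electronic energy in the gas phase, raises the barrier, counted from the separated molecules, by 6.5 kcal/mol. The remaining single point pairs a fourth functional with that basis set: going from B3LYP-D3(BJ)/def2-SVP to ωB97M-V/def2-TZVP//B3LYP-D3(BJ)/def2-SVP, in electronic energy in the gas phase, raises the barrier, counted from the separated molecules, by 5.9 kcal/mol.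

Now for the barriers themselves, in that order of levels. The geometry's own level is the starting point, with a 17.3 kcal/mol barrier at B3LYP-D3(BJ)/def2-SVP in the gas phase, in electronic energy, above the separated molecules. The change of basis set brings a 16.0 kcal/mol barrier at B3LYP-D3(BJ)/6-31G(d)//B3LYP-D3(BJ)/def2-SVP in the gas phase, in electronic energy, above the separated molecules. The next single point has a 15.4 kcal/mol barrier at PBE0-D3(BJ)/def2-SVP//B3LYP-D3(BJ)/def2-SVP in the gas phase, in electronic energy, above the separated molecules. After it stands a 20.6 kcal/mol barrier at ωB97X-D/def2-SVP//B3LYP-D3(BJ)/def2-SVP in the gas phase, in electronic energy, above the separated molecules. The change of basis set that comes next brings a 23.8 kcal/mol barrier at ωB97X-D/def2-TZVP//B3LYP-D3(BJ)/def2-SVP in the gas phase, in electronic energy, above the separated molecules. The remaining single point has a 23.2 kcal/mol barrier at ωB97M-V/def2-TZVP//B3LYP-D3(BJ)/def2-SVP in the gas phase, in electronic energy, above the separated molecules.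

The two ends of the step remain, taken through the levels once more. The geometry's own level has a -30.1 kcal/mol reaction energy at B3LYP-D3(BJ)/def2-SVP in the gas phase, in electronic energy, between the separate, relaxed molecules of the two sides. The change of basis set brings a -30.5 kcal/mol reaction energy at B3LYP-D3(BJ)/6-31G(d)//B3LYP-D3(BJ)/def2-SVP in the gas phase, in electronic energy, between the separate, relaxed molecules of the two sides. The next single point has a -38.6 kcal/mol reaction energy at PBE0-D3(BJ)/def2-SVP//B3LYP-D3(BJ)/def2-SVP in the gas phase, in electronic energy, between the separate, relaxed molecules of the two sides. After it stands a -35.8 kcal/mol reaction energy at ωB97X-D/def2-SVP//B3LYP-D3(BJ)/def2-SVP in the gas phase, in electronic energy, between the separate, relaxed molecules of the two sides. The change of basis set that comes next brings a -29.5 kcal/mol reaction energy at ωB97X-D/def2-TZVP//B3LYP-D3(BJ)/def2-SVP in the gas phase, in electronic energy, between the separate, relaxed molecules of the two sides. The remaining single point has a -30.2 kcal/mol reaction energy at ωB97M-V/def2-TZVP//B3LYP-D3(BJ)/def2-SVP in the gas phase, in electronic energy, between the separate, relaxed molecules of the two sides.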